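`C[C:2](C)=[C:3](N)[C:4](=[O:6])[OH:8]`

Start with the ring of atoms in which the bonds change: C2, C3, C4 and O8, four atoms that form a ring at the saddle point. You can read the whole step off the drawn structures. The reactant is `C[C:2](C)=[C:3](N)[C:4](=[O:6])[OH:8]`, and the product is `C[C:2](C)([OH:8])[C:3](N)=[C:4]=[O:6]`. What happens to the hydroxyl group? It leaves the carboxyl carbon and lands on the carbon that carries the two methyl groups. In labels, C4-O8 breaks and C2-O8 forms. Look at the carbon chain next. C3-C2 drops to a single bond, and C4-C3 rises to a double bond. The amino group stays on C3 throughout, and O6 stays on C4.

Now, how high is the climb to that four-membered arrangement, and how much does the answer move when the level of theory changes? Before any energy, you need the convention: unless something else is named, an energy here is an electronic energy at B3LYP-D3(BJ)/def2-SVP in the gas phase, and a barrier is counted from the minimum at the reactant end of the path. The saddle point and the minima on both sides of it were optimised at that level, and every other level is a single point on those geometries.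

At the geometry's own level the calculation gives a barrier of 69.2 kcal/mol in electronic energy above the minimum at the reactant end of the path at B3LYP-D3(BJ)/def2-SVP in the gas phase. Where does the path end? The calculation gives a reaction energy of 33.6 kcal/mol in electronic energy between the minima at the two ends of the path at B3LYP-D3(BJ)/def2-SVP in the gas phase.

Take the same functional with its dispersion term removed. The calculation then gives a barrier of 69.6 kcal/mol in electronic energy above the minimum at the reactant end of the path at B3LYP/def2-SVP//B3LYP-D3(BJ)/def2-SVP in the gas phase. What does the term do here? The calculation finds that at B3LYP-D3(BJ)/def2-SVP, in electronic energy, the D3(BJ) dispersion term moves the barrier, counted from the minimum at the reactant end of the path, by 0.4 kcal/mol, which counts as about the same. For the two ends of the path it gives a reaction energy of 34.0 kcal/mol in electronic energy between the minima at the two ends of the path at B3LYP/def2-SVP//B3LYP-D3(BJ)/def2-SVP in the gas phase.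

Now change the functional and the basis set. The next calculation gives a barrier of 72.6 kcal/mol in electronic energy above the minimum at the reactant end of the path at M06-2X/def2-TZVP//B3LYP-D3(BJ)/def2-SVP in the gas phase. Which way is that? Here going from B3LYP-D3(BJ)/def2-SVP to M06-2X/def2-TZVP//B3LYP-D3(BJ)/def2-SVP, in electronic energy in the gas phase, raises the barrier, counted from the minimum at the reactant end of the path, by 3.5 kcal/mol. Beside it stands a reaction energy of 30.3 kcal/mol in electronic energy between the minima at the two ends of the path at M06-2X/def2-TZVP//B3LYP-D3(BJ)/def2-SVP in the gas phase.

One functional is left, in the same basis set as the one before. It gives a barrier of 68.7 kcal/mol in electronic energy above the minimum at the reactant end of the path at ωB97M-V/def2-TZVP//B3LYP-D3(BJ)/def2-SVP in the gas phase, and for the ends of the path a reaction energy of 30.0 kcal/mol in electronic energy between the minima at the two ends of the path at ωB97M-V/def2-TZVP//B3LYP-D3(BJ)/def2-SVP in the gas phase. And the shift against the geometry's own level? The calculation finds that going from B3LYP-D3(BJ)/def2-SVP to ωB97M-V/def2-TZVP//B3LYP-D3(BJ)/def2-SVP, in electronic energy in the gas phase, moves the barrier, counted from the minimum at the reactant end of the path, by 0.5 kcal/mol, which counts as about the same.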